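What exactly changes between the two sides of this step, atom by atom?

Take the groups around the reacting atoms first, in the reaction as drawn: `COc1cccc(-c2cc[n:6]cc2)c1.[CH2:4]1[O:7][O:8]1>>COc1cccc(-c2cc[n+:6]([O-:7])cc2)c1.[CH2:4]=[O:8]`. As drawn, from left to right, this step is an oxidation of a pyridine at nitrogen to its N-oxide by a dioxirane.

The left side holds two molecules. `COc1cccc(-c2cc[n:6]cc2)c1` is a pyridine ring, and its nitrogen, N6, carries no substituent: its two neighbours are ring carbons, each with one hydrogen. An aryl group stands on the ring carbon opposite N6; it is a benzene ring with a methoxy group meta to the link between the rings. The partner, `[CH2:4]1[O:7][O:8]1`, is a three-membered ring of one carbon and two oxygens. Its carbon, C4, is a methylene with two hydrogens. O7 and O8 are bonded to each other, and each is bonded to C4, with no further group on either oxygen.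

The right side also holds two molecules. `COc1cccc(-c2cc[n+:6]([O-:7])cc2)c1` is the N-oxide of that pyridine: N6 now bears O7, with a formal positive charge on N6 and a formal negative charge on O7. `[CH2:4]=[O:8]` is formaldehyde, made of C4 and O8 with the two hydrogens of the methylene.

Between the sides, O7 passes from its two ring partners to N6. The N6-O7 bond is new. The O7-O8 bond is gone, and the O7-C4 bond is gone as well. O8-C4 rises to a double bond.

The comparison is of electronic energies in the gas phase; each reaction energy is taken between the separate, relaxed molecules of the two sides; the two levels differ in how the energy is computed, not in the structures: the geometries are those of B3LYP-D3(BJ)/def2-SVP. The reaction energy of this step is -34.2 kcal/mol at B3LYP/def2-SVP, -34.8 kcal/mol at B3LYP-D3(BJ)/def2-SVP: the reaction energy shifts by -0.6 kcal/mol. In this class, with 36 steps counted, the shift has its median at -0.7 kcal/mol; -1.3 kcal/mol to -0.3 kcal/mol holds eight of ten; this step is not among those counted; it lies inside that span. For a further step in this class, take 0.7 kcal/mol off its reaction energy at B3LYP/def2-SVP to estimate the one at B3LYP-D3(BJ)/def2-SVP, with a margin of 0.6 kcal/mol, as far as that span reaches from the median; such a margin covers the move from one level to the other and says nothing of the error left at the second; a margin of more than half the median (0.6 kcal/mol on 0.7 kcal/mol) leaves the sign of the shift settled in eight cases of ten and its size open between -1.3 kcal/mol and -0.3 kcal/mol: what carries over is which way, not how far. On this step: -34.2 kcal/mol less 0.7 kcal/mol gives -34.9 kcal/mol; at B3LYP-D3(BJ)/def2-SVP the calculation gives -34.8 kcal/mol, a gap of 0.1 kcal/mol, inside the margin; if the 0.7 kcal/mol is left out, the gap comes to 0.6 kcal/mol. With the geometries unchanged, a better level, ωB97M-V/def2-TZVP, gives this step a reaction energy of -27.2 kcal/mol.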